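How high is the barrier of this step, and by how much does it differ from one level of theory to the next?

The ring in which the bonds change, at the saddle point of `CC/[C:5](C)=[S+:4]/[O-:9].FC(F)(F)[C:7]#[CH:8]>>CC[C@:5]1(C)[S:4][O:9][CH:8]=[C:7]1C(F)(F)F`, holds the five reacting atoms C5, S4, O9, C8 and C7. The step drawn here, read from left to right, is a 1,3-dipolar cycloaddition of a sulfine (a thiocarbonyl oxide) to an alkyne.

In the sulfine `CC/[C:5](C)=[S+:4]/[O-:9]`, C5 carries a methyl and an ethyl group and is doubly bonded to S4. S4 bears a positive formal charge and is joined to O9, which bears the negative one. In the alkyne `[CH:8]#[C:7]C(F)(F)F`, C7 carries the trifluoromethyl group and C8 carries the hydrogen. Two bonds form, C5-C7 and O9-C8. C5-S4 drops to a single bond, and C7-C8 drops to a double bond. In the product `CC[C@:5]1(C)[S:4][O:9][CH:8]=[C:7]1C(F)(F)F` the formal charges are gone, and C5 is a stereocentre bearing the methyl group, the ethyl group, S4 and C7.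

The saddle point and the minima on both sides were optimised at B3LYP-D3(BJ)/def2-SVP. Each of the other levels, B3LYP-D3(BJ)/def2-TZVP, M06-2X/6-311+G(d,p) and M06-2X/def2-TZVP, is a single point on those geometries. What does going from the geometry's own level to each of them do to the barrier? How high is the barrier at each level? And what becomes of the reaction energy?

What follows is electronic energy at B3LYP-D3(BJ)/def2-SVP in the gas phase wherever nothing else is named, with each barrier counted from the separated molecules.

The answer begins with the shifts. The first single point changes the basis set alone. Set against B3LYP-D3(BJ)/def2-SVP, B3LYP-D3(BJ)/def2-TZVP//B3LYP-D3(BJ)/def2-SVP raises the barrier, counted from the separated molecules, by 10.2 kcal/mol, both in electronic energy in the gas phase. The second single point changes functional and basis set at once. Set against B3LYP-D3(BJ)/def2-SVP, M06-2X/6-311+G(d,p)//B3LYP-D3(BJ)/def2-SVP raises the barrier, counted from the separated molecules, by 5.3 kcal/mol, both in electronic energy in the gas phase. The third has that same functional, now with the basis set of the first single point. Set against B3LYP-D3(BJ)/def2-SVP, M06-2X/def2-TZVP//B3LYP-D3(BJ)/def2-SVP raises the barrier, counted from the separated molecules, by 11.7 kcal/mol, both in electronic energy in the gas phase.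

Now the barriers themselves, with the levels in the same order. On the geometry's own level, the step has a 7.5 kcal/mol barrier in electronic energy above the separated molecules at B3LYP-D3(BJ)/def2-SVP in the gas phase. The first single point yields a 17.7 kcal/mol barrier in electronic energy above the separated molecules at B3LYP-D3(BJ)/def2-TZVP//B3LYP-D3(BJ)/def2-SVP in the gas phase. The second comes out with a 12.8 kcal/mol barrier in electronic energy above the separated molecules at M06-2X/6-311+G(d,p)//B3LYP-D3(BJ)/def2-SVP in the gas phase. For the third, the step has a 19.2 kcal/mol barrier in electronic energy above the separated molecules at M06-2X/def2-TZVP//B3LYP-D3(BJ)/def2-SVP in the gas phase.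

The reaction energies remain, again level by level. The geometry's own level has a -69.6 kcal/mol reaction energy in electronic energy between the separate, relaxed molecules of the two sides at B3LYP-D3(BJ)/def2-SVP in the gas phase. The first single point yields a -48.9 kcal/mol reaction energy in electronic energy between the separate, relaxed molecules of the two sides at B3LYP-D3(BJ)/def2-TZVP//B3LYP-D3(BJ)/def2-SVP in the gas phase. The second comes out with a -67.0 kcal/mol reaction energy in electronic energy between the separate, relaxed molecules of the two sides at M06-2X/6-311+G(d,p)//B3LYP-D3(BJ)/def2-SVP in the gas phase. The third has a -56.3 kcal/mol reaction energy in electronic energy between the separate, relaxed molecules of the two sides at M06-2X/def2-TZVP//B3LYP-D3(BJ)/def2-SVP in the gas phase.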